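Take the bonds first, in the step `[H]/N=C(\N)c1ccc2cc([C:1](Cc3ccccc3)=[O:4])ccc2c1.[RuH:5]<-1<-2<-3<-4<-5<-6(<-[c]7([cH]5[cH]1[c]2(C)[cH]4[cH]73)C(C)C)[N](S(C)(=O)=O)CC[NH2:6]6>>[H]/N=C(\N)c1ccc2cc([C@H:1](Cc3ccccc3)[OH:4])ccc2c1.[Ru:5]<-1<-2<-3<-4<-56(<-[cH]7[c]5([cH]1[cH]2[c]4([cH]73)C)C(C)C)[NH:6]CC[N]6S(=O)(=O)C`: in the drawing C1-H5 and O4-H6 form while Ru5-H5 and N6-H6 break. In kind, the step is a transfer of two hydrogens, one from ruthenium and one from nitrogen, to a carbonyl group. The hydrogen on the metal is H5, the hydrogen on the nitrogen is H6, and the carbonyl group is C1-O4. Its carbon also carries a benzyl group and a fused aromatic ring system, which bears an amidine group. Both geometries and energies were taken from the neural network potential OrbMol v2.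

Now read the metal. At the start Ru5 bears cymene and a mesylated ethylenediamine. The ring on Ru5 bears a methyl group and an isopropyl group, and the chain between the diamine nitrogens forms a chelate ring with Ru5. Arrows in the drawing mark atoms through which ligands lend electrons to the metal, and neighbouring carbons with arrows are held side-on as one unit. In the drawn end both nitrogens remain on Ru5, N6 keeps one hydrogen, and C1 is the stereocentre of a secondary alcohol.

The drawing leaves some questions open. Do the partners drift apart? The two molecules form one complex at the start and at the end. Which side of the carbonyl group meets the hydrogen on Ru5? The aromatic ring on C1 points away from the ring ligand of Ru5, and the opposite arrangement was not computed. Do both hydrogens travel in a single stage? A stop on the way, at an ion pair in which only the hydride has moved, is not ruled out by this method, and it would mean a second saddle point.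

Turn next to the shape at the three points. No bond lengths are given for the start and the end, as too few were checked. Take the hydrogen from the metal first. C1-H5 measures 1.21 Å at the saddle, and Ru5-H5 is 1.95 Å in the transition state. Then take the hydrogen from the nitrogen. O4-H6 stands at 1.37 Å at the saddle, and at the saddle point N6-H6 stands at 1.15 Å. At the transition state the hydride lies nearer to carbon than to the metal but still bridges both, and the proton is on the move. Two further distances complete the picture of the core. At the saddle point O4-C1 comes to 1.33 Å, and Ru5-N6 comes to 2.09 Å in the transition structure. The two travelling hydrogens each have an angle of their own. The angle Ru5-H5-C1 measures 150° at the saddle, and the angle N6-H6-O4 measures 167° at the saddle.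

The energies come last. OrbMol v2 aims to copy ωB97M-V/def2-TZVPD, and a small network taught at that level on similar steps corrected the electronic energies. Zero-point energy is not part of the electronic energies, while a hydrogen moves in this step. Numbers mean gas-phase electronic energy, measured from the starting minimum. The step passes through a saddle point 17.9 kcal/mol above the start. Just one starting conformer and arrangement of the partners was followed. The end lies 4.4 kcal/mol above the start. Together these give 13.5 kcal/mol for the reverse step. This is one step of the cycle, from a complex treated as formed.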